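The bonds to be made and reduced carry their labels in `O=[C:4]=[CH:1]F.FC=[C:9]=[O:8]>>O=[C:4]1[C@@H:1](F)/[C:9](=C\F)[O:8]1`: C1-C9 and C4-O8 are new, while C1-C4 and C9-O8 each go from a double to a single bond. Both reactants are the same molecule, fluoroketene, and the labels tell the two copies apart: `O=[C:4]=[CH:1]F` holds C4 and C1, and `FC=[C:9]=[O:8]` holds C9 and O8. The product is `O=[C:4]1[C@@H:1](F)/[C:9](=C\F)[O:8]1`. The step drawn here, read from left to right, is a [2+2] cycloaddition of two ketenes to a 4-alkylidene beta-lactone (the diketene type). In each ketene the central carbon is doubly bonded to the terminal oxygen on one side and to the fluorine-bearing carbon on the other. The two copies enter the ring through different double bonds. One contributes its carbon-carbon double bond, C1-C4, and the other contributes its carbon-oxygen double bond, C9-O8. C1 is the fluorine-bearing end of its ketene and carries one hydrogen and one fluorine, while C4 is the central carbon and carries the terminal oxygen. In the other ketene C9 is the central carbon and O8 the terminal oxygen, and the fluorine stands one atom away from C9, on a carbon that also carries one hydrogen. C1-C9 forms between the fluorine-bearing carbon of one ketene and the central carbon of the other. C4-O8 forms between the central carbon of the one and the oxygen of the other. C1-C4 drops to a single bond, and C9-O8 drops to a single bond. The ring of the product runs through C4, C1, C9 and O8, four atoms in all. The terminal oxygen on C4 remains outside the ring as a carbonyl oxygen, and C4 now carries both that oxygen and O8, the ester arrangement of a lactone. The carbon-carbon double bond between C9 and the fluorine-bearing carbon of its ketene remains as drawn and stands outside the ring as the alkylidene group. C1 ends with four single bonds, to hydrogen, fluorine, C4 and C9, and is drawn as one configuration of a stereocentre. All atoms of both molecules end up in the product. How far a bond has come means the share that it has made of its change in Wiberg bond order between the path's two ends; energies are electronic, at B3LYP-D3(BJ)/def2-SVP, in the gas phase, counted from the complex of the two partners. This step's barrier is 10.1 kcal/mol and its reaction energy -44.7 kcal/mol. The saddle point in numbers: C1-C9 1.92 Å (bond order 0.43) and C4-O8 2.56 Å (bond order 0.10). The 251 steps of its class, computed alike, have a median of 33% for how far the two forming bonds have come at the saddle point, and eight of ten lie between 26% and 44%; here it is 26% on the mean: this step lies at the lower edge of that span, within a point of its end. Of these steps the half with a reaction energy of -30.8 kcal/mol or under has its saddle points at a median of 28%, the other half at 39%: in this class the bonds have come less far at the saddle points of the more downhill steps; this step is of the more downhill half. Three classes computed alike, in the order of their median reaction energies, each with that median and with the median of how far the bonds have come at its saddle points: 123 steps of the kind a 1,3-dipolar cycloaddition of an azomethine ylide to an alkyne: -67.2 kcal/mol, 21%; this step's own class, 251 steps: -30.8 kcal/mol, 33%; 67 steps of the kind a [1,7]-sigmatropic hydrogen shift: -3.7 kcal/mol, 49%. Of every 100 steps of this step's class 97 have the bond in C1-C9's place further along at the saddle point, 0 the one in C4-O8's place, and in 3 the two are level or no call can be made; in this step C1-C9 is the further along. Within 11 points of the median of this step's class: there lie eight of ten or more of its steps, and so much a next step of the class has to allow for; less far the more downhill that next step is.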